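Two molecules are drawn in `N#C[C:2]1=[CH:4][CH:5]=[CH:1]C1.C[C:3](c1ncco1)=[S:7]>>C[C@@:3]1(c2ncco2)[C@@:2]2(C#N)C[C@H:1]([CH:5]=[CH:4]2)[S:7]1`. One partner is a five-membered carbon ring with a cyano group on C2. A methylene group joins C2 to C1, and C1 carries one hydrogen. The other partner has C3 as its thiocarbonyl carbon, with a methyl group and an oxazole ring attached and S7 doubly bonded to it. As drawn, from left to right, this step is a hetero-Diels-Alder reaction of a diene with a thiocarbonyl compound. Two bonds form, C2-C3 and C1-S7, and they join the partners into a bicyclic product. C3-S7 drops to a single bond. C2-C4 drops to a single bond, C5-C1 drops to a single bond, and C4-C5 rises to a double bond.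

The saddle point of this step is endo, and in it the reacting atoms form a ring of six atoms. That saddle point and the minima on both sides were optimised at B3LYP-D3(BJ)/def2-SVP; each other level in this discussion is a single point on those geometries. How high is the barrier at each level, what reaction energy does each level give, and how far does each barrier lie from the value at the level of the geometry? The setting, unless another is named: electronic energy, B3LYP-D3(BJ)/def2-SVP, the gas phase, with a barrier measured from the separated molecules. For the barrier, the calculation gives a 3.2 kcal/mol barrier above the separated molecules, in electronic energy at B3LYP-D3(BJ)/def2-SVP in the gas phase.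

Next comes a 0.6 kcal/mol barrier above the separated molecules, in electronic energy at PBE0-D3(BJ)/def2-SVP//B3LYP-D3(BJ)/def2-SVP in the gas phase; the complex of the two partners as starting point yields a 7.5 kcal/mol barrier above the complex of the two partners, in electronic energy at PBE0-D3(BJ)/def2-SVP//B3LYP-D3(BJ)/def2-SVP in the gas phase. One caution: in a basis of this size each partner borrows the other's basis functions once the two are close, which lowers the complex and the transition state by a few kcal/mol against the separated molecules (basis-set superposition).

One level of the three remains. For it the saddle point carries an 8.1 kcal/mol barrier above the separated molecules, in electronic energy at ωB97X-D/def2-SVP//B3LYP-D3(BJ)/def2-SVP in the gas phase.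

Now the reaction energies, in the same sequence of levels. Going from the reactants to the bicyclic product, the calculation returns a -17.4 kcal/mol reaction energy between the separate, relaxed molecules of the two sides, in electronic energy at B3LYP-D3(BJ)/def2-SVP in the gas phase. The two single points yield a -26.2 kcal/mol reaction energy between the separate, relaxed molecules of the two sides, in electronic energy at PBE0-D3(BJ)/def2-SVP//B3LYP-D3(BJ)/def2-SVP in the gas phase and a -23.2 kcal/mol reaction energy between the separate, relaxed molecules of the two sides, in electronic energy at ωB97X-D/def2-SVP//B3LYP-D3(BJ)/def2-SVP in the gas phase.

How far, then, does each barrier lie from the value at the level of the geometry? Taking the levels in the same sequence, from B3LYP-D3(BJ)/def2-SVP to PBE0-D3(BJ)/def2-SVP//B3LYP-D3(BJ)/def2-SVP the barrier, counted from the separated molecules, falls by 2.6 kcal/mol; both barriers are in electronic energy in the gas phase. For the remaining level, from B3LYP-D3(BJ)/def2-SVP to ωB97X-D/def2-SVP//B3LYP-D3(BJ)/def2-SVP the barrier, counted from the separated molecules, rises by 4.9 kcal/mol; both barriers are in electronic energy in the gas phase.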